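Notes to self: one saddle point, several numbers. Reading the groups off the drawing: `C[C:7](C)=[N+:5]=[N-:9].CC(C)(C)C[C:2]#[CH:6]>>CC(C)(C)C[C:2]1=[CH:6][N:9]=[N:5][C:7]1(C)C`. C7 carries two methyl groups and is double-bonded to N5, which is bonded to the terminal N9; N5 bears the positive formal charge and N9 the negative one. In the alkyne, C6 is the terminal carbon and carries one hydrogen, while C2 carries a methylene group with a tert-butyl group on it. C7-C2 forms and N9-C6 forms, two new bonds, and the product has a ring of five atoms: C2, C6, N9, N5 and C7. C7-N5 drops to a single bond. C2-C6 is triple in the alkyne and double in the ring.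

The step drawn here, read from left to right, is a 1,3-dipolar cycloaddition of a diazo compound to an alkyne.

What is open? How high does this step stand, and how much of the answer hangs on the kind of energy quoted? What does a change of method do to it, with the structures left alone?

To fix terms first: unless something else is named, barriers are counted from the separated molecules and given in electronic energy, in the gas phase, at ωB97M-V/def2-TZVP//B3LYP-D3(BJ)/def2-SVP. On that footing the step has a 14.2 kcal/mol barrier at ωB97M-V/def2-TZVP//B3LYP-D3(BJ)/def2-SVP in the gas phase, in electronic energy, above the separated molecules.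

Now the walk through the kinds of energy, starting from that bare number. Next stop is zero-point energy, with a 15.1 kcal/mol barrier at ωB97M-V/def2-TZVP//B3LYP-D3(BJ)/def2-SVP in the gas phase, in electronic energy with zero-point energy, above the separated molecules. Enthalpy comes with a 14.6 kcal/mol barrier at ωB97M-V/def2-TZVP//B3LYP-D3(BJ)/def2-SVP in the gas phase, in enthalpy, above the separated molecules.

The free energy of activation is the difference in Gibbs energy between the transition state and the separated reactants, each in a chosen standard state at a given temperature.

In the plain harmonic treatment the step stands at a 27.2 kcal/mol barrier at ωB97M-V/def2-TZVP//B3LYP-D3(BJ)/def2-SVP in the gas phase, in free energy (harmonic, 1 atm), above the separated molecules. With the low modes treated after Grimme it stands at a 28.1 kcal/mol barrier at ωB97M-V/def2-TZVP//B3LYP-D3(BJ)/def2-SVP in the gas phase, in free energy (low modes after Grimme, 1 atm), above the separated molecules. Changing the standard state brings a 25.3 kcal/mol barrier at ωB97M-V/def2-TZVP//B3LYP-D3(BJ)/def2-SVP in the gas phase, in free energy (harmonic, 1 M), above the separated molecules and a 26.2 kcal/mol barrier at ωB97M-V/def2-TZVP//B3LYP-D3(BJ)/def2-SVP in the gas phase, in free energy (low modes after Grimme, 1 M), above the separated molecules.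

Methods next. Keep the saddle point and the minima as they are, and change only the way the energy is evaluated. One set of structures, the saddle point and the minima on both sides as optimised at B3LYP-D3(BJ)/def2-SVP, gives a barrier in electronic energy above the separated molecules in the gas phase of 11.4 kcal/mol at B3LYP-D3(BJ)/def2-SVP, 13.5 kcal/mol at B3LYP-D3(BJ)/def2-TZVP, 14.2 kcal/mol at M06-2X/6-311+G(d,p), 10.9 kcal/mol at PBE0-D3(BJ)/def2-SVP and 14.2 kcal/mol at ωB97M-V/def2-TZVP.

Now the shifts against the level that produced the geometries. With B3LYP-D3(BJ)/def2-SVP as the reference, B3LYP-D3(BJ)/def2-TZVP//B3LYP-D3(BJ)/def2-SVP gives a barrier, counted from the separated molecules, that is 2.1 kcal/mol higher, in electronic energy in the gas phase. Then, with B3LYP-D3(BJ)/def2-SVP as the reference, M06-2X/6-311+G(d,p)//B3LYP-D3(BJ)/def2-SVP gives a barrier, counted from the separated molecules, that is 2.8 kcal/mol higher, in electronic energy in the gas phase. And with B3LYP-D3(BJ)/def2-SVP as the reference, PBE0-D3(BJ)/def2-SVP//B3LYP-D3(BJ)/def2-SVP moves the barrier, counted from the separated molecules, by no more than 0.5 kcal/mol, in electronic energy in the gas phase: the two values count as about the same.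

What remains is where the step leads, the ring on the right of the drawing. The step ends with a reaction energy of -48.0 kcal/mol at B3LYP-D3(BJ)/def2-SVP in the gas phase, in electronic energy, between the minima at the two ends of the path. The path shows a reaction energy of -52.8 kcal/mol at ωB97M-V/def2-TZVP//B3LYP-D3(BJ)/def2-SVP in the gas phase, in electronic energy, between the minima at the two ends of the path.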